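What changes in `C[C:8](=O)[O:1]/[CH:9]=[N:6]/c1cc(F)cc(F)c1>>C[C:8](=O)[N:6](c1cc(F)cc(F)c1)[CH:9]=[O:1]`, and which atoms carry the change?

The step drawn here, read from left to right, is a Mumm rearrangement.

Two bonds have to be dealt with: N6-C8 has to be made and O1-C8 has to be broken. Start with the reactant, a single molecule whose reacting part is an open chain. C8 is the carbonyl carbon of an acetyl group: it bears a methyl group and a doubly bonded oxygen, and its third partner is O1. O1 links C8 to C9, a carbon that bears one hydrogen and is doubly bonded to N6. N6 carries a phenyl ring with two fluorine atoms, each meta to the ring carbon bonded to N6. The atoms C8, O1, C9 and N6 form a chain of four, with C8 and N6 at its ends, and the new N6-C8 bond joins those ends. Two further bonds change their drawn order: C9-N6 drops to a single bond and C9-O1 rises to a double bond. In the product N6 bears three carbon groups: the acetyl group through C8, the aryl ring, and C9, now a formyl carbon with its hydrogen and O1.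

Harmonic frequencies, geometries and energies all come from B3LYP-D3(BJ)/def2-SVP, gas phase; both barriers are heights above the reactant at its lowest located minimum; throughout this class one molecule passes through the saddle point. The zero-point energy is the vibrational energy left at absolute zero; the saddle point's share less the starting point's is added to the electronic barrier. This step's barrier goes from 18.5 kcal/mol in electronic energy to 17.6 kcal/mol with zero-point energy: by -0.9 kcal/mol. In the 155 steps counted for this class the median correction is -0.8 kcal/mol, four in five from -1.1 kcal/mol to -0.6 kcal/mol; this step's correction lies inside that range. An estimate for a further step of the class: its electronic barrier with 0.8 kcal/mol taken off, give or take 0.3 kcal/mol; at least four counted steps in five bear that out. Checked on this step itself: 17.7 kcal/mol from the rule, 17.6 kcal/mol from the calculation, a distance of 0.1 kcal/mol, inside the margin.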